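`COC(OC)[CH2:3][OH:8].C/[CH:1]=[N:6]/C>>COC(OC)[CH:3]=[O:8].C[CH2:1][NH:6]C`

`FC(F)[CH2:3][OH:8].C/[CH:1]=[N:6]/C>>FC(F)[CH:3]=[O:8].C[CH2:1][NH:6]C`

The two reactions shown share their class: either one, taken from left to right as drawn, is an uncatalysed transfer of two hydrogens from an alcohol to an imine.

One group separates the two drawings: the dimethoxymethyl member has a dimethoxymethyl group on C3, and the difluoromethyl member has a difluoromethyl group there. On the left-hand side of each reaction stand an alcohol, with its hydroxyl group on C3, and an imine, with C1 joined to N6. On the right-hand side stand an aldehyde, with its carbonyl group at C3, and a secondary amine. The imine is the same molecule in both members, and so is the amine.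

The bond changes are also the same for both members. H3-C1 and H8-N6 are new bonds on the right-hand side. H3-C3 and O8-H8 are gone from it. C3-O8 rises to a double bond, and C1-N6 drops to a single bond.

On both sides the changed group is bonded directly to C3, an atom whose bonds change: it stands on the alcohol carbon on the left and on the carbonyl carbon on the right. O8 lies two bonds away from the group. C1 and N6 belong to the other molecule on both sides, apart from the group.

Only the level changes; the reaction energies stay electronic and in the gas phase; lower means more negative or less positive, and a lower member is named only where the two differ by more than 1.0 kcal/mol; at neither level is a structure relaxed again: reactants and products stand as optimised at B3LYP-D3(BJ)/def2-SVP; right-hand side less left-hand side, taken between the separate, relaxed molecules of the two sides: that is either member's reaction energy.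

At B3LYP-D3(BJ)/def2-SVP, 1.4 kcal/mol is computed as the reaction energy of the dimethoxymethyl member, 4.0 kcal/mol as that of the difluoromethyl member; the difference comes to 2.6 kcal/mol, and the lower value belongs to the dimethoxymethyl member.

Taken at B3LYP-D3(BJ)/def2-TZVP, the reaction energy is 2.1 kcal/mol in the dimethoxymethyl member's case and 5.2 kcal/mol in the difluoromethyl member's; the two differ by 3.1 kcal/mol, with the dimethoxymethyl member the lower.

On paper, the difluoromethyl member's reaction forwards and the dimethoxymethyl member's backwards add up to an exchange, whose energy is the difluoromethyl member's reaction energy less the dimethoxymethyl member's.

The step from B3LYP-D3(BJ)/def2-SVP to B3LYP-D3(BJ)/def2-TZVP changes the reaction energy of the dimethoxymethyl member by +0.7 kcal/mol and that of the difluoromethyl member by +1.2 kcal/mol; with its sign, the difference is +2.6 kcal/mol before and +3.1 kcal/mol after the change, 0.5 kcal/mol apart.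

The count for this class covers 166 pairs built from 154 reactions: a pair's difference changes by a median of 0.3 kcal/mol, against 2.0 kcal/mol for a reaction energy alone, both as sizes; in eight pairs out of ten the change is 0.7 kcal/mol or less; a lower member is named at B3LYP-D3(BJ)/def2-SVP in 111 pairs; at B3LYP-D3(BJ)/def2-TZVP that member stays lower in 110, gives way in none, and the call is too close in 1; that count includes this pair.

If the pair is a new one of this class, take the difference as it stands at B3LYP-D3(BJ)/def2-SVP and use that value at B3LYP-D3(BJ)/def2-TZVP: eight pairs out of ten stay within 0.7 kcal/mol; of the 111 ranked pairs the ranking survives in 110; the 0.3 kcal/mol of a difference compares with 2.0 kcal/mol for a reaction energy on its own: at least double; what is measured is the change of level, not the error of either level.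

The rule, applied to this pair, misses by 0.5 kcal/mol, within the 0.7 kcal/mol allowed; the ranking is the same both times: the dimethoxymethyl member lies lower at B3LYP-D3(BJ)/def2-SVP and at B3LYP-D3(BJ)/def2-TZVP.

How often such an estimate holds was counted on some computed cases of the class; for further cases it may hold less often.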